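The case opens with the drawing, `O=[S@@:9]1[O:6][CH2:2][CH:8]=[CH:7][C@H:5]1C1CCC1>>O=[S:9]=[O:6].C1CC(/[CH:5]=[CH:7]\[CH:8]=[CH2:2])C1`: a cyclobutyl group and a hydrogen sit on C5, which is bonded to S9 and to C7, while C2 is a methylene carbon between O6 and C8. S9 itself carries an oxo oxygen beside O6 and C5, and C7 and C8 each carry one hydrogen. The step drawn here, read from left to right, is a retro-hetero-Diels-Alder loss of sulfur dioxide from a sultine to a diene. The sultine `O=[S@@:9]1[O:6][CH2:2][CH:8]=[CH:7][C@H:5]1C1CCC1` is a ring of six atoms, running S9, O6, C2, C8, C7, C5 and closing through the bond from C5 to S9. Within that ring C7-C8 is the one carbon-carbon double bond, and O6-S9 and C5-S9 are single bonds. The cyclobutyl group is itself a ring of four carbons, attached to C5 through one of them, and it is the only substituent on a ring carbon apart from hydrogen. S9 and C5 are both drawn as stereocentres. Two bonds break in this step: C5-S9, between the substituted carbon and sulfur, and C2-O6, between the methylene carbon and the ring oxygen. Both lie in the ring, so the ring opens at two places and the sultine falls into two molecules. On the sulfur side, O6-S9 rises to a double bond, and S9 departs with O6 and its oxo oxygen as sulfur dioxide, `O=[S:9]=[O:6]`. On the carbon side, C5-C7 rises to a double bond, C8-C2 rises to a double bond, and C7-C8 drops to a single bond. The four carbons C2, C8, C7 and C5 stay bonded in one chain and make up the diene `[CH2:2]=[CH:8]/[CH:7]=[CH:5]\C1CCC1`. In that diene C2 is a terminal methylene carbon and C5 still bears the cyclobutyl group, now on a double bond. The double bond C5-C7 is drawn cis, with the cyclobutyl group and C8 on one side of it. Sulfur dioxide carries no carbon, so every carbon of the sultine, those of the cyclobutyl group included, ends up in the diene. At the saddle point the reacting atoms form a ring of six atoms, and the shape of that transition state is endo. At B3LYP-D3(BJ)/def2-SVP in the gas phase: electronic energies, counted from the minimum at the reactant end of the path; a bond's progress is the share made of its change in Wiberg bond order between the path's two ends. 24.6 kcal/mol up to the saddle point, +9.5 kcal/mol from end to end of the path. The saddle point has C5-S9 at 2.31 Å (bond order 0.38) and C2-O6 at 1.95 Å (bond order 0.42). The 276 steps of its class, computed alike, have a median of 55% for how far the two breaking bonds have come at the saddle point, and eight of ten lie between 53% and 57%; here it is 56% on the mean: this step lies at the upper edge of that span, within a point of its end. Of these steps the half with a reaction energy of +7.3 kcal/mol or under has its saddle points at a median of 54%, the other half at 56%: in this class the bonds have come less far at the saddle points of the less uphill steps; this step is of the more uphill half. Taken class by class, 167 classes computed alike: the classes' saddle points lie at a median of 26% in the third with the most downhill median reaction energies (-107.9 kcal/mol to -35.0 kcal/mol), 39% in the middle third, 51% in the third at the uphill end (-7.8 kcal/mol to +38.4 kcal/mol); this step's class, at +7.3 kcal/mol, belongs to the last third; for related steps textbooks know this direction, the more downhill the earlier the saddle point, as the Hammond postulate. On a next step of this step's class allow for 2 points to either side of the class's median: eight of ten or more of its steps lie within that; less far the less uphill that next step is.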